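Read as drawn, the reaction `C[C@H:1]1[O:2][C:6](=O)[CH2:9][CH:3]=[C:8]1F>>C/[CH:1]=[C:8](\F)[CH:3]=[CH2:9].O=[C:6]=[O:2]` carries a methyl group on C1 and a fluorine atom on the neighbouring ring carbon C8. The step drawn here, read from left to right, is a retro-hetero-Diels-Alder loss of carbon dioxide from a 3,6-dihydro-2-pyranone to a diene. The reactant `C[C@H:1]1[O:2][C:6](=O)[CH2:9][CH:3]=[C:8]1F` is a six-membered ring of five carbons and one oxygen, O2. That oxygen links C1 to the carbonyl carbon C6, whose second oxygen stands outside the ring and is drawn double-bonded to C6 on both sides of the arrow. On its other side C6 is joined to the methylene carbon C9, and C9 is joined to C3, which bears one hydrogen and is drawn double-bonded to C8. C8 bears the fluorine atom and is joined to C1. C1 bears the methyl group and one hydrogen beside O2, and it is the one stereocentre of the ring.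

Two bonds of the ring break. C9-C6 breaks. C1-O2 breaks. Four other bonds change their drawn order: C9-C3 rises to a double bond, C8-C1 rises to a double bond, O2-C6 rises to a double bond, and C3-C8 drops to a single bond. The step gives `C/[CH:1]=[C:8](\F)[CH:3]=[CH2:9]` and `O=[C:6]=[O:2]`. The ring is gone; in its place stand an open chain of five carbons and a separate molecule of carbon dioxide, in which C6 bears two oxygens, O2 among them. In the chain, C9 is a methylene end, C3 bears one hydrogen, C8 keeps the fluorine atom, and C1 bears the methyl group and one hydrogen and is a stereocentre no longer.

Counted from the reactant at its lowest located minimum: electronic energies, gas phase, geometries from B3LYP-D3(BJ)/def2-SVP throughout. +6.2 kcal/mol: by so much this step's barrier moves from B3LYP-D3(BJ)/def2-SVP, 37.8 kcal/mol, to ωB97M-V/def2-TZVP, 44.0 kcal/mol. Its class, 476 steps computed alike, has a median of +5.8 kcal/mol for that change, with eight of ten from +4.9 kcal/mol to +7.3 kcal/mol: this step lies inside that span. Add the class's median to a barrier at B3LYP-D3(BJ)/def2-SVP: in eight of ten or more of these steps the sum lay within 1.5 kcal/mol of the barrier at ωB97M-V/def2-TZVP; on a next step of the class allow for as much. On this step itself 37.8 kcal/mol with the median added gives 43.6 kcal/mol, 0.4 kcal/mol from the 44.0 kcal/mol at ωB97M-V/def2-TZVP: within that allowance.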